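The reactant `FC(F)(F)c1ccc(-[n:7]2[n:6][n:4][c:1](C(F)(F)F)[n:2]2)cc1` bears a trifluoromethyl group on its ring carbon C1 and a phenyl ring on N7, and that phenyl ring carries a second trifluoromethyl group para to N7. The step as drawn is `FC(F)(F)c1ccc(-[n:7]2[n:6][n:4][c:1](C(F)(F)F)[n:2]2)cc1>>FC(F)(F)c1ccc([N-:7][N+:2]#[C:1]C(F)(F)F)cc1.[N:6]#[N:4]`. As drawn, from left to right, this step is a loss of dinitrogen from a 2-substituted tetrazole to a nitrile imine.

The reactant's heterocycle is a five-membered ring of four nitrogens and one carbon, and it runs from N7 through N6, N4, C1 and N2 back to N7. N6, N4 and N2 carry no substituent. Two molecules stand on the product side. One is dinitrogen, `[N:6]#[N:4]`, built from N6 and N4 alone and drawn with a triple bond between these two atoms. The other is the nitrile imine `FC(F)(F)c1ccc([N-:7][N+:2]#[C:1]C(F)(F)F)cc1`, an open chain that runs from the phenyl ring through N7, N2 and C1 to the trifluoromethyl carbon. In this chain N7 bears a formal negative charge, N2 bears a formal positive charge, and C1-N2 is drawn as a triple bond. The reactant, by contrast, has no formal charge on any atom. Two bonds of the ring break, C1-N4 and N7-N6, and these two cuts separate the N6 and N4 pair from the other three ring atoms. No new bond joins atoms that were unbonded in the reactant, and the five-membered ring is gone on the product side.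

Both levels are run on one set of geometries, from B3LYP-D3(BJ)/def2-SVP; by reaction energy is meant the difference between the separate, relaxed molecules of the two sides; the energies are electronic, in the gas phase. This step's reaction energy is 20.6 kcal/mol at B3LYP-D3(BJ)/def2-SVP and 13.5 kcal/mol at B3LYP-D3(BJ)/def2-TZVP: a shift of -7.1 kcal/mol. Over 274 counted steps of this class, the shift has a median of -7.1 kcal/mol, eight of ten from -7.6 kcal/mol to -6.4 kcal/mol; this step is among those counted and lies inside that span. On a further step of the class, take 7.1 kcal/mol off its reaction energy at B3LYP-D3(BJ)/def2-SVP to estimate the one at B3LYP-D3(BJ)/def2-TZVP, give or take 0.7 kcal/mol, that span's farthest reach from its median; what the margin covers is the shift's spread among the counted steps, not the error of either level. On this step 20.6 kcal/mol less 7.1 kcal/mol gives 13.5 kcal/mol, which is the value computed at B3LYP-D3(BJ)/def2-TZVP to the tenth.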